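Here is today's reaction: `C[C@@H:9]1[CH:8]=[C:7](c2ncco2)[CH2:2][C:5](=O)[O:1]1>>C/[CH:9]=[CH:8]\[C:7](c1ncco1)=[CH2:2].O=[C:5]=[O:1]`. Look first at the left side and ask what sits on or next to the atoms that carry numbers. You have a six-membered ring of five carbons and one oxygen. What does C9 carry? A methyl group and a hydrogen, and it is bonded to the ring oxygen O1. C5 is the carbonyl carbon of a cyclic ester, and O1 links it to C9. C2 is a methylene group between that carbonyl carbon and C7. C7 bears an oxazole ring, attached through the carbon between that ring's nitrogen and oxygen. C7 is double-bonded to C8, which carries one hydrogen and joins C9.

Now the right side. What leaves? Carbon dioxide, made of C5, O1 and the carbonyl oxygen, which stays double-bonded to C5 as drawn. What remains is the diene `[CH2:2]=[C:7](/[CH:8]=[CH:9]\C)c1ncco1`, built on C2, C7, C8 and C9, with the oxazole ring still on C7 and C2 as a methylene end.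

Which bonds must go? C2-C5 breaks and C9-O1 breaks, and these are the two ring bonds that tie the carbon dioxide unit to the diene. No pair of atoms that stood apart ends up bonded. The other changes are changes of bond order: C2-C7 rises to a double bond, C8-C9 rises to a double bond, C7-C8 drops to a single bond and O1-C5 rises to a double bond. And what becomes of C9? It is a stereocentre in the ring as drawn and an alkene carbon in the diene, where the methyl group and C7 stand on the same side of the C8-C9 double bond. The oxazole ring and the methyl group hold no bond on the list of changes.

So how high is the barrier to this step?

Each number in a solvent rests on single points at the gas-phase geometries, in electronic energy at B3LYP-D3(BJ)/def2-SVP, and is set against the gas phase; the barrier is counted from the minimum at the reactant end of the path; up to 0.5 kcal/mol counts as about the same.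

The calculation gives a barrier of 41.5 kcal/mol in the gas phase.

In acetonitrile the conductor-like model lowers the barrier by 3.1 kcal/mol and SMD lowers it by 2.4 kcal/mol.

In toluene the conductor-like model lowers the barrier by 1.5 kcal/mol and SMD lowers it by 1.0 kcal/mol.

Acetonitrile leaves the barrier 1.6 kcal/mol below where toluene leaves it, both in the conductor-like model.

The charges are IAO charges.

The labelled atoms are the ring atoms as drawn, O1, C2, C5, C7, C8 and C9, where C2-C5 and C9-O1 break, C2-C7, C8-C9 and O1-C5 rise to double bonds, and C7-C8 drops to a single bond.

Signs aside, the labelled atoms bear 0.16 e more charge at the transition state than at the reactant end of the path.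

In every 100 steps computed alike whose labelled atoms bear over 0.10 e more charge, signs aside, at the transition state, acetonitrile in the conductor-like model lowers the barrier in 64, raises it in 16 and leaves it about the same in 20: this step belongs to the 64 with the lower barrier; in SMD acetonitrile lowers this step's barrier. On the same geometries the more reliable ωB97M-V/def2-TZVP gives this step a gas-phase barrier of 49.0 kcal/mol.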